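The two cycloadditions share one aldehyde, `[O:7]=[CH:6]Cc1ccoc1`, whose carbonyl carbon C6 bears a methylene link to a furan ring and whose carbonyl oxygen O7 bears no group at all. The four-carbon partner of the hydrogen member is `[CH2:3]=[CH:2][CH:9]=[CH2:8]`; that of the chloro member is `[CH2:3]=[CH:2]/[CH:9]=[CH:8]/Cl`, with a chlorine in place of a hydrogen on the terminal carbon C8. The hydrogen member runs as `[CH2:3]=[CH:2][CH:9]=[CH2:8].c1cc(C[CH:6]=[O:7])co1>>c1cc(C[C@@H:6]2[CH2:3][CH:2]=[CH:9][CH2:8][O:7]2)co1`, and the chloro member as `Cl/[CH:8]=[CH:9]/[CH:2]=[CH2:3].c1cc(C[CH:6]=[O:7])co1>>Cl[C@H:8]1[CH:9]=[CH:2][CH2:3][C@@H:6](Cc2ccoc2)[O:7]1`. As drawn, C3-C6 forms and C8-O7 forms. C2-C9 rises to a double bond, C3-C2 drops to a single bond, C9-C8 drops to a single bond and C6-O7 drops to a single bond. The one change therefore sits directly on an atom that gains a bond, and in the chloro product C8 carries both the chlorine and O7.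

The forecaster reasoned that a chlorine on C8 would draw electron density out of the diene and leave it a poorer donor. It thought that the lone pairs of the chlorine would give back part of this, yet it judged the halogen on balance a mild deactivator. It expected a further small penalty for pyramidalizing C8. The forecaster expected the hydrogen member to have the lower barrier, and it guessed a figure for the gap.

Unless something else is named, barriers are counted from the separated molecules and given in electronic energy, in the gas phase, at ωB97M-V/def2-TZVP//B3LYP-D3(BJ)/def2-SVP. The blind forecast that the hydrogen member would have the lower barrier does not hold: the barrier in electronic energy above the separated molecules at ωB97M-V/def2-TZVP//B3LYP-D3(BJ)/def2-SVP in the gas phase for the chloro member, 23.2 kcal/mol, is lower than that for the hydrogen member, 24.7 kcal/mol. On the size of the difference, the blind forecast of 1.5 kcal/mol for the gap by which the hydrogen member would lie below the other, both barriers taken in electronic energy above the separated molecules at ωB97M-V/def2-TZVP//B3LYP-D3(BJ)/def2-SVP in the gas phase, came out 3.0 kcal/mol too large. In the calculation, the barrier in electronic energy above the separated molecules at ωB97M-V/def2-TZVP//B3LYP-D3(BJ)/def2-SVP in the gas phase of the chloro member lies 1.5 kcal/mol below that of the hydrogen member.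

The look at each transition state opens at the atom that carries the chlorine. The charges are IAO charges and the bond orders are of Wiberg's kind, in the IAO basis, at B3LYP-D3(BJ)/def2-SVP. At C8, the charge on C8 at the transition state of the chloro member, -0.03 e, is more positive than that at the transition state of the hydrogen member, -0.13 e. The atom that closes on it is the carbonyl oxygen, and there the charge on O7 at the transition state of the hydrogen member, -0.45 e, is more positive than that at the transition state of the chloro member, -0.49 e.

How evenly do the two new bonds grow? The synchronicity at the transition state of the chloro member, 0.66, is smaller than that at the transition state of the hydrogen member, 0.87. Within the chloro member, C3-C6 is further along than C8-O7 at the transition state of the chloro member. At the other end of the new carbon-carbon bond, and in the overall progress of the bonds, the two members are about the same in the mean share of their change in bond order that the two forming bonds have made, the charge on C3 and the charge on C6, all at the transition state.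

Where the step ends, the reaction energy in electronic energy between the separate, relaxed molecules of the two sides at ωB97M-V/def2-TZVP//B3LYP-D3(BJ)/def2-SVP in the gas phase for the chloro member, -30.0 kcal/mol, is lower than that for the hydrogen member, -28.2 kcal/mol. Returning to the barriers, the barrier in electronic energy above the separated molecules at B3LYP-D3(BJ)/def2-SVP in the gas phase for the hydrogen member, 19.2 kcal/mol, is higher than that for the chloro member, 17.4 kcal/mol.

And the charge on O7 at the transition state: does it go along with the barrier in this pair?

In this pair the lower barrier in electronic energy above the separated molecules at ωB97M-V/def2-TZVP//B3LYP-D3(BJ)/def2-SVP in the gas phase goes with the more negative charge on O7 at the transition state.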